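How does this cyclobutanone with a pyridine ring come apart, and how high is the barrier on the way?

Start with what the drawing shows, the groups at the ring atoms: `O=[C:5]1[CH2:9][C@@H:1](c2ccccn2)[CH2:4]1>>O=[C:5]=[CH2:9].c1ccc([CH:1]=[CH2:4])nc1`.

As drawn, from left to right, this step is a [2+2] cycloreversion of a cyclobutanone to a ketene and an alkene.

The reactant `O=[C:5]1[CH2:9][CH:1](c2ccccn2)[CH2:4]1` holds a ring of four carbons, and every atom of that ring takes part. C5 is the carbonyl carbon, and its oxygen stays on it from left to right. Its two ring neighbours are C9 and C4, both methylene carbons with two hydrogens each. C1 is the remaining ring atom, joined to C9 and to C4 but not to C5. It carries one hydrogen and a pyridine ring, attached through the ring carbon beside the pyridine nitrogen. That pyridine ring has six atoms, and none of its bonds appears among those that change. C9 and C4 are the two links between C5 and C1.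

The four bonds of the cyclobutanone ring divide into two pairs. Two of them, C9-C1 and C4-C5, break, and that cuts the ring into two fragments of two carbons each. In the other pair, C9-C5 and C1-C4 each rise to a double bond. No link appears between atoms that were unbonded in the reactant.

The fragment holding C5 and C9 is the ketene `[CH2:9]=[C:5]=O`: C5 now carries double bonds to the oxygen and to C9, and C9 is a methylene end. The fragment holding C1 and C4 is the alkene `[CH2:4]=[CH:1]c1ccccn1`: C1 has its hydrogen and the pyridine ring on a new double bond, and C4 is a methylene end.

Counted from the reactant at its lowest located minimum; in this class one molecule passes through the saddle point; all at B3LYP-D3(BJ)/def2-SVP, geometries and harmonic frequencies too, as an ideal gas at 298.15 K and 1 atm.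

Added here are the changes in zero-point energy and thermal enthalpy and the entropy term, which is minus the temperature times the change in entropy.

A correction of -1.8 kcal/mol leads from 43.8 kcal/mol in electronic energy to 42.0 kcal/mol in free energy.

44 reactions counted for the class: a median correction of -1.9 kcal/mol, four in five between -2.7 kcal/mol and -1.4 kcal/mol; here it lies inside that range.

A margin of 0.8 kcal/mol around the electronic barrier less 1.9 kcal/mol took in at least four in five of these reactions: keep it for a further reaction.

Here: 43.8 kcal/mol less 1.9 kcal/mol leaves 41.9 kcal/mol, against 42.0 kcal/mol computed: 0.1 kcal/mol apart, inside the margin.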